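Every path here starts from the same two molecules, the diene `C[C:8]([CH:3]=[CH2:2])=[CH2:9]` and the imine `C/[N:4]=[CH:1]/c1ccncc1`. The diene has its two ends in C2 and C9, and its methyl group stands on C8, the carbon bonded to C9. The imine offers C1, which carries the pyridine ring, and N4, which carries a methyl group. Each end of the diene can bond to either end of the imine, so there are two ways of joining.

The meta way is drawn as `C[C:8]([CH:3]=[CH2:2])=[CH2:9].C/[N:4]=[CH:1]/c1ccncc1>>C[C:8]1=[CH:3][CH2:2][N:4](C)[C@@H:1](c2ccncc2)[CH2:9]1`. Here C9-C1 and C2-N4 form. The para way is drawn as `C[C:8]([CH:3]=[CH2:2])=[CH2:9].C/[N:4]=[CH:1]/c1ccncc1>>C[C:8]1=[CH:3][CH2:2][C@H:1](c2ccncc2)[N:4](C)[CH2:9]1`. Here C2-C1 and C9-N4 form. Both ways close a ring of six atoms. In that ring C1-N4 drops to a single bond, C9-C8 and C3-C2 drop to single bonds, and C8-C3 rises to a double bond. Within each way of joining the bonds are the same, and the two paths go by the names endo and exo. That makes four paths: endo meta, exo para, exo meta and endo para. How long are the new bonds at each transition state? How high is each barrier? Does any path stand clear of the others?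

Take the distances. All four transition states hold the reacting atoms in a ring of six atoms. The optimised structures have C9-C1 at 2.36 Å and C2-N4 at 1.92 Å at the transition state of the endo meta path. Across the fork stand C2-C1 at 2.65 Å and C9-N4 at 1.85 Å at the transition state of the exo para path. Next come C9-C1 at 2.65 Å and C2-N4 at 1.84 Å at the transition state of the exo meta path. The remaining structure has C2-C1 at 2.29 Å and C9-N4 at 1.98 Å at the transition state of the endo para path.

How high are the four barriers? Energies are given in electronic energy at ωB97M-V/def2-TZVP//B3LYP-D3(BJ)/def2-SVP in the gas phase and a barrier is counted from the separated molecules, unless something else is named. From that common zero, in rising order of the barrier in electronic energy above the separated molecules at ωB97M-V/def2-TZVP//B3LYP-D3(BJ)/def2-SVP in the gas phase: the exo meta path, 23.2 kcal/mol, and the endo meta path, 23.4 kcal/mol, and the exo para path, 24.0 kcal/mol, about the same; the endo para path, 26.1 kcal/mol. The barrier in electronic energy above the separated molecules at ωB97M-V/def2-TZVP//B3LYP-D3(BJ)/def2-SVP in the gas phase of the exo para path and that of the exo meta path lie 0.8 kcal/mol apart, which counts as about the same. The fourth member stands apart: the barrier in electronic energy above the separated molecules at ωB97M-V/def2-TZVP//B3LYP-D3(BJ)/def2-SVP in the gas phase of the endo para path lies 2.9 kcal/mol above that of the exo meta path.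

Does either of the two meta paths stand clear of the other? The barrier in electronic energy above the separated molecules at ωB97M-V/def2-TZVP//B3LYP-D3(BJ)/def2-SVP in the gas phase of the endo meta path and that of the exo meta path lie 0.2 kcal/mol apart, which counts as about the same. On this pair, the exo meta path and the endo meta path lie too close to name a winner.

Where do the four paths end up? In rising order of the reaction energy in electronic energy between the separate, relaxed molecules of the two sides at ωB97M-V/def2-TZVP//B3LYP-D3(BJ)/def2-SVP in the gas phase: the endo meta path, -33.4 kcal/mol, and the exo meta path, -33.4 kcal/mol, and the endo para path, -33.3 kcal/mol, and the exo para path, -33.3 kcal/mol, about the same.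

What separates the transition states themselves? The charges are IAO charges and the bond orders are of Wiberg's kind, in the IAO basis, at B3LYP-D3(BJ)/def2-SVP. The nitrogen atom N4 takes a new bond on every path, and its charge is the place to begin. In rising order of the charge on N4 at the transition state: the endo meta path, -0.24 e, and the endo para path, -0.24 e, about the same; the exo para path, -0.19 e, and the exo meta path, -0.18 e, about the same. The carbon C1 is the other end of the imine. On the meta side the calculation has 0.00 e on C1 at the transition state of the endo meta path, and beside it -0.02 e on C1 at the transition state of the exo meta path. On the para side stand 0.00 e on C1 at the transition state of the endo para path and -0.03 e on C1 at the transition state of the exo para path.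

Which of the two new bonds has come further? At the transition state of the endo meta path, C9-C1 is less advanced than C2-N4. For the exo pair of paths, at the transition state of the exo meta path, C9-C1 is less advanced than C2-N4, and at the transition state of the exo para path, C2-C1 is less advanced than C9-N4.

Where along its path does each transition state stand? The transition state of the endo meta path is central, and the transition state of the endo para path is central. For the two exo paths, the transition state of the exo meta path is early, and the transition state of the exo para path is early.

What do the barriers look like at the level of the geometries? The calculation has a 17.0 kcal/mol barrier in electronic energy above the separated molecules at B3LYP-D3(BJ)/def2-SVP in the gas phase on the endo meta path. Beside it stands a 16.4 kcal/mol barrier in electronic energy above the separated molecules at B3LYP-D3(BJ)/def2-SVP in the gas phase on the exo para path. Then comes a 16.1 kcal/mol barrier in electronic energy above the separated molecules at B3LYP-D3(BJ)/def2-SVP in the gas phase on the exo meta path. The fourth entry is a 19.4 kcal/mol barrier in electronic energy above the separated molecules at B3LYP-D3(BJ)/def2-SVP in the gas phase on the endo para path.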